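`C[C:4](=[CH2:2])[CH2:7][S@:1](C)=[N:9]C(=O)C(F)F`

Start at the sulfur of the reactant: S1 carries a methyl group and the methylene carbon C7, and it is drawn double to N9, which carries a difluoroacetyl group: `C[C:4](=[CH2:2])[CH2:7][S@:1](C)=[N:9]C(=O)C(F)F>>C[C:4]([CH2:2][N:9](C(=O)C(F)F)[S:1]C)=[CH2:7]`. The step drawn here, read from left to right, is a [2,3] rearrangement of an allyl sulfilimine to an N-allyl sulfenamide. The carbonyl carbon of the difluoroacetyl group is bonded to N9, and the other carbon of that group bears two fluorines and a hydrogen. On the reactant side, C7 is joined to C4, and C4 bears a methyl group and a double bond to the methylene end C2. S1 is drawn with a set configuration in this molecule. Both sides hold the same atoms, and neither carries a formal charge as drawn. The product is an amide: N9 has three single bonds, to C2, to the carbonyl carbon and to S1. S1 has two neighbours there, N9 and its methyl group, and the drawing gives it no configuration. C2-N9 is the new bond. C7-S1 breaks. C4-C7 rises to a double bond, and C2-C4 drops to a single bond. C7 is the methylene end of the alkene in the product. The sulfur-nitrogen bond is drawn double on the left and single on the right. By reaction energy is meant the difference between the reactant and the product, each at its lowest located minimum; both levels are run on one set of geometries, from B3LYP-D3(BJ)/def2-SVP; the comparison is of electronic energies in the gas phase. This step's reaction energy is -17.8 kcal/mol at M06-2X/def2-TZVP and -16.3 kcal/mol at ωB97M-V/def2-TZVP: the reaction energy shifts by +1.5 kcal/mol. For this class (70 counted steps), the same change of level shifts the reaction energy by +1.2 kcal/mol in the median, by +0.4 kcal/mol to +1.8 kcal/mol in eight of ten; among those counted, this step lies inside that span. For a further step of this class, its reaction energy at M06-2X/def2-TZVP plus 1.2 kcal/mol stands for the one at ωB97M-V/def2-TZVP, with a margin of 0.8 kcal/mol, as far as that span reaches from the median; the margin is on the shift between the two levels alone, not on how accurate either level is; in this class the margin exceeds half of the median shift (0.8 kcal/mol against 1.2 kcal/mol): eight of ten counted steps shift the same way, by anything from +0.4 kcal/mol to +1.8 kcal/mol, so the rule gives the direction rather than the size. Worked on this step, -17.8 kcal/mol plus 1.2 kcal/mol makes -16.6 kcal/mol, against -16.3 kcal/mol at ωB97M-V/def2-TZVP; the difference, 0.3 kcal/mol, is inside the margin; if the 1.2 kcal/mol is left out, the gap comes to 1.5 kcal/mol.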